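In `[CH:2]#[N+:3][NH-:4]` the reacting ends are C2 and N4, each bearing one hydrogen, with N3 between them. N3 carries a positive formal charge and N4 a negative one. In `C/[CH:8]=[CH:5]\[N+](=O)[O-]` the double bond joins C8, which carries the methyl group, to C5, which carries the nitro group. Each of these two carbons also bears one hydrogen.

Which atoms can join? The two ends of the first molecule can meet the two carbons of the second in two ways. In one, `[CH:2]#[N+:3][NH-:4].C/[CH:8]=[CH:5]\[N+](=O)[O-]>>C[C@@H:8]1[CH:2]=[N:3][NH:4][C@@H:5]1[N+](=O)[O-]`, C2-C8 forms and N4-C5 forms: the nitro-bearing carbon ends up bonded to nitrogen, and the path goes by the name nitro-bearing carbon at nitrogen. In the other, `[CH:2]#[N+:3][NH-:4].C/[CH:8]=[CH:5]\[N+](=O)[O-]>>C[C@@H:8]1[NH:4][N:3]=[CH:2][C@@H:5]1[N+](=O)[O-]`, C2-C5 forms and N4-C8 forms: the nitro-bearing carbon ends up bonded to carbon, and the path goes by the name nitro-bearing carbon at carbon. Each product is a ring of five atoms, with the methyl group and the nitro group on neighbouring ring carbons. On each path the double bond between C5 and C8 drops to a single bond, and the triple bond between C2 and N3 drops to a double bond.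

Which pairing would one pick from the structures alone? The forecaster reasoned that the anionic nitrogen would push density onto C2, and that this end would be the more nucleophilic one. It thought that the nitro group would give C8 the largest share of the accepting orbital of the second molecule. The pairing of C2 with C8 should be the matched one, and the pairing of C2 with C5 should be a mismatch. The forecaster expected that the nitro-bearing carbon at nitrogen path would have the lower barrier.

Unless the sentence names something else, read every energy as electronic energy at ωB97M-V/def2-TZVP on geometries from B3LYP-D3(BJ)/def2-SVP in the gas phase and every barrier as measured from the separated molecules. The blind forecast that the nitro-bearing carbon at nitrogen path would have the lower barrier does not hold: the barrier in electronic energy above the separated molecules at ωB97M-V/def2-TZVP//B3LYP-D3(BJ)/def2-SVP in the gas phase on the nitro-bearing carbon at carbon path, 5.2 kcal/mol, and that on the nitro-bearing carbon at nitrogen path, 5.0 kcal/mol, are about the same.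

How far apart are the reacting atoms at the two saddle points? The optimised structure of one path has 2.20 Å for C2-C8 and 2.51 Å for N4-C5 at the transition state of the nitro-bearing carbon at nitrogen path. Its rival has 2.33 Å for C2-C5 and 2.27 Å for N4-C8 at the transition state of the nitro-bearing carbon at carbon path.

Do the two paths separate in energy? Set side by side, the barrier in electronic energy above the separated molecules at ωB97M-V/def2-TZVP//B3LYP-D3(BJ)/def2-SVP in the gas phase of the nitro-bearing carbon at nitrogen path and that of the nitro-bearing carbon at carbon path lie 0.2 kcal/mol apart, which counts as about the same. The nitro-bearing carbon at nitrogen path and the nitro-bearing carbon at carbon path lie too close to name a winner.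

What, then, sets the two saddle points apart? By bond order is meant the Wiberg bond order in the IAO basis, at B3LYP-D3(BJ)/def2-SVP. How far have the forming bonds come at these structures? In the calculation, the mean share of their change in bond order that the two forming bonds have made at the transition state of the nitro-bearing carbon at carbon path, 26%, and that at the transition state of the nitro-bearing carbon at nitrogen path, 24%, are about the same. Placed on the reaction path, the transition state is early in both paths.

Do the two forming bonds keep pace with each other? On this question, the synchronicity at the transition state of the nitro-bearing carbon at carbon path, 0.91, is larger than that at the transition state of the nitro-bearing carbon at nitrogen path, 0.72. Bond by bond, at the transition state of the nitro-bearing carbon at carbon path, N4-C8 and C2-C5 are about equally far along.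

Where do the two products stand relative to the starting molecules? The reaction energy in electronic energy between the separate, relaxed molecules of the two sides at ωB97M-V/def2-TZVP//B3LYP-D3(BJ)/def2-SVP in the gas phase on the nitro-bearing carbon at nitrogen path, -71.6 kcal/mol, is lower than that on the nitro-bearing carbon at carbon path, -68.1 kcal/mol.

A second pair of barriers belongs to these saddle points: the barrier in electronic energy above the separated molecules at B3LYP-D3(BJ)/def2-SVP in the gas phase on the nitro-bearing carbon at carbon path, 2.1 kcal/mol, and that on the nitro-bearing carbon at nitrogen path, 1.3 kcal/mol, are about the same.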